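I start with what is drawn. The reactant is `C=C[CH2:5][C:7](=[C:3]=O)[NH2:8]`. C7 carries three things: the amino nitrogen N8, the allylic methylene C5, and the cumulated carbon C3 with its oxygen. C5 sits next to a vinyl group. The product is `C=C[CH2:5][C:3](=O)[C-:7]=[NH2+:8]`. There C5 hangs on C3, which is drawn as a ketone carbon. C7 keeps only C3 and N8 as neighbours, with a formal negative charge on C7 and a formal positive charge on N8.

I commit to the bookkeeping. C5-C3 forms. C5-C7 breaks. C5 moves from one carbon to its neighbour, so the reacting atoms C5, C7 and C3 make a ring of three atoms at the transition state.

What would one expect from the structures alone? The forecaster reasoned that the step turns a cumulated system into a carbene-like centre, and it reasoned that this should cost a great deal of energy. It thought that the amino nitrogen and the neighbouring carbonyl group would ease that cost. It also thought that the allyl group would be a willing migrator, since its vinyl group could spread partial charge. The barrier was expected to be the energy cost of the step plus a small increment. The forecaster argued that such a costly step should have a product-like, late transition state. It pictured C5 leaning toward C3 and starting the new bond first, and it expected the old bond to finish its rupture afterwards. It expected one continuous migration, with no intermediate on the way.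

Now I walk the path. Two conventions go first. For the energies, energies are given in electronic energy at B3LYP-D3(BJ)/def2-SVP in the gas phase, unless something else is named, and a barrier is counted from the minimum at the reactant end of the path. For the bonds, by bond order is meant the Wiberg bond order in the IAO basis.

I look at the three-atom triangle at the start of the stretch. Where does C5 stand between its two carbons? 1% into the stretch of the path in which the bonds change, the electronic energy at B3LYP-D3(BJ)/def2-SVP in the gas phase stands at 9.4 kcal/mol above the minimum at the reactant end of the path; C5-C3 is 2.29 Å long (bond order 0.05), C5-C7 is 1.56 Å long (0.90).

Next I go to the top of the profile and look at the same two distances. 60% into that stretch the energy stands at 39.9 kcal/mol; C5-C3 is 2.01 Å long (bond order 0.38), C5-C7 is 2.17 Å long (0.31). That point is the saddle, and the climb comes out as a 39.9 kcal/mol barrier in electronic energy above the minimum at the reactant end of the path at B3LYP-D3(BJ)/def2-SVP in the gas phase. Single points on the same geometries yield a 44.6 kcal/mol barrier in electronic energy above the minimum at the reactant end of the path at ωB97M-V/def2-TZVP//B3LYP-D3(BJ)/def2-SVP in the gas phase.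

Now I settle the accounts. On the height: the blind forecast of 42.0 kcal/mol for the barrier in electronic energy above the minimum at the reactant end of the path at B3LYP-D3(BJ)/def2-SVP in the gas phase came out 2.1 kcal/mol too high. As to where the saddle lies, the blind forecast that the transition state would be late does not hold: judged by how far the bond changes have come, the transition state is central. For the sequence of the two bonds at C5, the forecast that C5-C3 would change before C5-C7 along the path has the numbers leaning against it: at the saddle they put the breaking of C5-C7 ahead, though not by enough on every measure for a firm call. The forecast that the path would run in one stage holds: the path has a single stage.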